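`CC[C:1](C)=[N+:8]=[N-:7].FC(F)(F)C[C:6]#[CH:2]`

The ring in which the bonds change at the transition state holds five atoms: C1, N8, N7, C6 and C2. Three of them, C1, N8 and N7, belong to one reactant, and the remaining two, C6 and C2, belong to the other. The step as drawn is `CC[C:1](C)=[N+:8]=[N-:7].FC(F)(F)C[C:6]#[CH:2]>>CC[C@:1]1(C)[N:8]=[N:7][C:6](CC(F)(F)F)=[CH:2]1`.

In the diazo compound `CC[C:1](C)=[N+:8]=[N-:7]`, C1 bears a methyl group and an ethyl group and is doubly bonded to N8, which carries a formal positive charge. N8 is doubly bonded in turn to the terminal N7, which carries a formal negative charge. In the alkyne `FC(F)(F)C[C:6]#[CH:2]`, C2 is the terminal carbon with its hydrogen. C6 is triply bonded to C2 and bears a methylene group, and that methylene carries the trifluoromethyl group.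

As drawn, from left to right, this step is a 1,3-dipolar cycloaddition of a diazo compound to an alkyne.

Reading across the arrow, two new bonds are drawn: C1-C2 forms, and N7-C6 forms. C1-N8 drops to a single bond. C2-C6 is triple on the left and double on the right. The product `CC[C@:1]1(C)[N:8]=[N:7][C:6](CC(F)(F)F)=[CH:2]1` keeps the methyl and ethyl groups on C1 and the side chain with the trifluoromethyl group on C6, and C2 keeps its hydrogen. What the structures leave open is how the energy and the two new bonds behave along the path.

Energies are given in electronic energy at B3LYP-D3(BJ)/def2-SVP in the gas phase and a barrier is counted from the complex of the two partners, unless something else is named, and bond orders are Wiberg bond orders in the IAO basis. The path has a single stage.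

The atoms to look at are C1 with its partner C2, and N7 with its partner C6. 1% of the way along the stretch of the path in which the bonds change, the electronic energy at B3LYP-D3(BJ)/def2-SVP in the gas phase lies 7.2 kcal/mol above the complex of the two partners; C1-C2 measures 2.57 Å (bond order 0.07), N7-C6 measures 2.67 Å (0.05).

Where does the transition state lie? 29% of the stretch of the path in which the bonds change lies before the transition state. Returning to C1-C2 and N7-C6, 29% of the way along the stretch of the path in which the bonds change, the electronic energy at B3LYP-D3(BJ)/def2-SVP in the gas phase lies 12.2 kcal/mol above the complex of the two partners; C1-C2 measures 2.24 Å (bond order 0.29), N7-C6 measures 2.39 Å (0.21).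

From the point at 29% of that stretch the energy has 65.4 kcal/mol yet to fall to the minimum at the product end of the path. The computed step has a reaction energy of -53.2 kcal/mol in electronic energy between the minima at the two ends of the path at B3LYP-D3(BJ)/def2-SVP in the gas phase.

How high is the barrier that the step has to pass? The calculation finds a barrier that comes to 12.2 kcal/mol in electronic energy above the complex of the two partners at B3LYP-D3(BJ)/def2-SVP in the gas phase. Beside it stands a barrier that comes to 13.8 kcal/mol in electronic energy above the complex of the two partners at ωB97M-V/def2-TZVP//B3LYP-D3(BJ)/def2-SVP in the gas phase.

How far have the two forming bonds come at the transition state? The two forming bonds have made 24% of their change in bond order at the transition state, on average: by that measure (under 40% early, over 60% late) it is early; where it lies on the way, in per cent of the stretch, is another measure.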